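What is the barrier of the step `Fc1ccccc1[C@@H:3]1[CH:1]=[CH:5][O:9]1>>Fc1ccccc1/[CH:3]=[CH:1]/[CH:5]=[O:9]`, and how many numbers can its one saddle point carry?

The bond that has to break is O9-C3, and no pair of atoms unbonded in the reactant becomes bonded. What is made comes from bonds already present. Three other bonds change order: C1-C3 rises to a double bond, O9-C5 rises to a double bond, and C5-C1 drops to a single bond. The reactant holds a four-membered ring with one oxygen atom and one carbon-carbon double bond. The fluorophenyl group stands on C3 and stays there. The product is an open chain with a carbon-oxygen double bond at one end and the fluorophenyl group at the other. The step drawn here, read from left to right, is a four-electron ring opening of a 2H-oxete.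

How high does the saddle point stand above the reactant? How does that figure move from one kind of energy to the next? And what becomes of it when the same geometries go to other levels?

A barrier needs a frame before it means anything. Unless something else is named, an energy here is an electronic energy at ωB97M-V/def2-TZVP on geometries from B3LYP-D3(BJ)/def2-SVP in the gas phase, and a barrier is counted from the reactant at its lowest located minimum.

For the opening of the ring, the calculation finds a 23.2 kcal/mol barrier in electronic energy above the reactant at its lowest located minimum at ωB97M-V/def2-TZVP//B3LYP-D3(BJ)/def2-SVP in the gas phase. The next rung is a 22.0 kcal/mol barrier in electronic energy with zero-point energy above the reactant at its lowest located minimum at ωB97M-V/def2-TZVP//B3LYP-D3(BJ)/def2-SVP in the gas phase. The rung after it is a 21.9 kcal/mol barrier in enthalpy above the reactant at its lowest located minimum at ωB97M-V/def2-TZVP//B3LYP-D3(BJ)/def2-SVP in the gas phase. The free energy of activation is the difference in Gibbs energy between the saddle point and the reactant, the quantity on which a rate constant depends through its exponential. Next comes a 22.1 kcal/mol barrier in free energy (harmonic, 1 atm) above the reactant at its lowest located minimum at ωB97M-V/def2-TZVP//B3LYP-D3(BJ)/def2-SVP in the gas phase. Changing the standard state gives a 22.1 kcal/mol barrier in free energy (harmonic, 1 M) above the reactant at its lowest located minimum at ωB97M-V/def2-TZVP//B3LYP-D3(BJ)/def2-SVP in the gas phase. The treatment of the low modes is the remaining choice, and it gives a 22.1 kcal/mol barrier in free energy (low modes after Grimme, 1 atm) above the reactant at its lowest located minimum at ωB97M-V/def2-TZVP//B3LYP-D3(BJ)/def2-SVP in the gas phase. Both choices at once lead to a 22.1 kcal/mol barrier in free energy (low modes after Grimme, 1 M) above the reactant at its lowest located minimum at ωB97M-V/def2-TZVP//B3LYP-D3(BJ)/def2-SVP in the gas phase.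

The same rungs can be read at the level of the geometries. There, going from electronic energy to electronic energy with zero-point energy at B3LYP-D3(BJ)/def2-SVP in the gas phase lowers the barrier, counted from the reactant at its lowest located minimum, by 1.2 kcal/mol. In the same way, going from electronic energy to enthalpy at B3LYP-D3(BJ)/def2-SVP in the gas phase lowers the barrier, counted from the reactant at its lowest located minimum, by 1.3 kcal/mol. Likewise, going from electronic energy to free energy (harmonic, 1 M) at B3LYP-D3(BJ)/def2-SVP in the gas phase lowers the barrier, counted from the reactant at its lowest located minimum, by 1.1 kcal/mol.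

What happens when only the energy is recomputed on the same geometries? The barrier in electronic energy above the reactant at its lowest located minimum in the gas phase, always with the saddle point and the minima on both sides as optimised at B3LYP-D3(BJ)/def2-SVP, comes to 19.1 kcal/mol at B3LYP-D3(BJ)/def2-SVP, 17.8 kcal/mol at B3LYP/6-31G(d), 16.9 kcal/mol at B3LYP-D3(BJ)/def2-TZVP, 25.7 kcal/mol at M06-2X/6-311+G(d,p) and 23.2 kcal/mol at ωB97M-V/def2-TZVP. Against the level of the geometries themselves, in electronic energy in the gas phase, the change from B3LYP-D3(BJ)/def2-SVP to B3LYP/6-31G(d)//B3LYP-D3(BJ)/def2-SVP lowers the barrier, counted from the reactant at its lowest located minimum, by 1.3 kcal/mol. In the same comparison, in electronic energy in the gas phase, the change from B3LYP-D3(BJ)/def2-SVP to B3LYP-D3(BJ)/def2-TZVP//B3LYP-D3(BJ)/def2-SVP lowers the barrier, counted from the reactant at its lowest located minimum, by 2.2 kcal/mol. Also in that comparison, in electronic energy in the gas phase, the change from B3LYP-D3(BJ)/def2-SVP to M06-2X/6-311+G(d,p)//B3LYP-D3(BJ)/def2-SVP raises the barrier, counted from the reactant at its lowest located minimum, by 6.6 kcal/mol.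

The step leads to the open chain `O=C/C=C/c1ccccc1F`. The opening has a reaction energy of -28.5 kcal/mol in electronic energy between the minima at the two ends of the path at ωB97M-V/def2-TZVP//B3LYP-D3(BJ)/def2-SVP in the gas phase. The same opening has a reaction energy of -34.7 kcal/mol in electronic energy between the minima at the two ends of the path at B3LYP-D3(BJ)/def2-SVP in the gas phase.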